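What can be read off `O=C(C(F)(F)F)[CH2:4]/[CH:1]=[CH:2]\[CH:5]=[CH2:8]` before any energy is asked for? C4 carries the migrating hydrogen H4 and is bonded on one side to the carbonyl carbon of a trifluoromethyl ketone, on the other to C1. The chain then runs through C2 and C5 to the methylene end C8. On the way to `O=C(C(F)(F)F)/[CH:4]=[CH:1]/[CH:2]=[CH:5]\[CH3:8]`, H4-C4 breaks and H4-C8 forms. C4-C1 rises to a double bond, and so does C2-C5. C1-C2 drops to a single bond, as does C5-C8. C8 ends as a methyl group, and in the transition state the ketone's carbonyl group is s-cis to the forming C4-C1 double bond.

How high would one put the climb from the drawings alone? The forecaster reasoned that H4-C4 should be weakened because C4 is both allylic and next to the ketone. It reasoned that negative charge on the carbon chain at the transition state would be stabilised by the carbonyl group and through it by the trifluoromethyl group. The barrier should therefore lie below that of a plain hydrocarbon pentadiene, though the s-cis shape was expected to cost something in torsion. For the reaction energy, the forecaster argued that the product would gain conjugation between carbonyl and diene. It also expected an internal double bond in place of a terminal one to help, and the cis double bond to cost a little.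

What has to be fixed before a number means anything? The convention: the level is ωB97M-V/def2-TZVP//B3LYP-D3(BJ)/def2-SVP in the gas phase and the energies are given in electronic energy, unless something else is named; a barrier is counted from the reactant at its lowest located minimum. Under it the saddle point stands as a 33.7 kcal/mol barrier in electronic energy above the reactant at its lowest located minimum at ωB97M-V/def2-TZVP//B3LYP-D3(BJ)/def2-SVP in the gas phase. The blind forecast of 30.0 kcal/mol for the barrier in electronic energy above the reactant at its lowest located minimum at ωB97M-V/def2-TZVP//B3LYP-D3(BJ)/def2-SVP in the gas phase lies 3.7 kcal/mol under the calculated value. For the two sides of the step, the result is a reaction energy of -6.2 kcal/mol in electronic energy between the separate, relaxed molecules of the two sides at ωB97M-V/def2-TZVP//B3LYP-D3(BJ)/def2-SVP in the gas phase. On that quantity, the blind forecast of -9.0 kcal/mol for the reaction energy in electronic energy between the separate, relaxed molecules of the two sides at ωB97M-V/def2-TZVP//B3LYP-D3(BJ)/def2-SVP in the gas phase lies 2.8 kcal/mol under the calculated value.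

Is this height the only one the same geometries allow? Side by side, with the saddle point and the minima on both sides kept as optimised at B3LYP-D3(BJ)/def2-SVP, the barrier in electronic energy above the reactant at its lowest located minimum in the gas phase comes to 29.7 kcal/mol at B3LYP-D3(BJ)/def2-SVP, 33.0 kcal/mol at M06-2X/6-31G(d), 33.5 kcal/mol at M06-2X/def2-TZVP, 27.6 kcal/mol at PBE0-D3(BJ)/def2-SVP and 33.7 kcal/mol at ωB97M-V/def2-TZVP. Against the level of the geometry, going from B3LYP-D3(BJ)/def2-SVP to M06-2X/6-31G(d)//B3LYP-D3(BJ)/def2-SVP, in electronic energy in the gas phase, raises the barrier, counted from the reactant at its lowest located minimum, by 3.3 kcal/mol. With the triple-zeta basis, going from B3LYP-D3(BJ)/def2-SVP to M06-2X/def2-TZVP//B3LYP-D3(BJ)/def2-SVP, in electronic energy in the gas phase, raises the barrier, counted from the reactant at its lowest located minimum, by 3.9 kcal/mol. In the remaining case, going from B3LYP-D3(BJ)/def2-SVP to PBE0-D3(BJ)/def2-SVP//B3LYP-D3(BJ)/def2-SVP, in electronic energy in the gas phase, lowers the barrier, counted from the reactant at its lowest located minimum, by 2.1 kcal/mol.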